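`COC(=O)[CH:6]=[N+:3]=[N-:9].CS[CH:7]=[CH2:1]`

C6 of the diazo compound `COC(=O)[CH:6]=[N+:3]=[N-:9]` carries one hydrogen and a methyl ester group, with the carbonyl carbon of the ester bonded straight to C6. Next to C6 stands N3, with a formal plus charge, and at the end of the chain stands N9, with a formal minus charge and no other substituent. In `CS[CH:7]=[CH2:1]`, C7 carries one hydrogen and a methylthio group, attached through sulfur, and C1 is a methylene end. The whole reaction as drawn: `COC(=O)[CH:6]=[N+:3]=[N-:9].CS[CH:7]=[CH2:1]>>COC(=O)[C@H:6]1[N:3]=[N:9][C@H:7](SC)[CH2:1]1`. As drawn, from left to right, this step is a 1,3-dipolar cycloaddition of a diazo compound to an alkene.

Now the bookkeeping, straight from the drawings. The diazo compound brings a chain of three atoms, C6, N3 and N9, with C6 and N9 as its two ends. The alkene brings its two carbons, C1 and C7. Two bonds form in this step. C6-C1 joins the ester-bearing carbon to the methylene end, and N9-C7 joins the terminal nitrogen to the sulfur-bearing carbon. C6-N3 drops to a single bond, and C1-C7 drops to a single bond. N3-N9 is drawn as a double bond on both sides of the arrow. As drawn, no bond breaks outright and no atom leaves: every atom of both molecules ends up in the one product. The ester group and the methylthio group keep their attachments, and the formal charges on N3 and N9 are gone.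

The product is a five-membered ring with a nitrogen-nitrogen double bond in it and two new bonds to carbon. C6 now bears the ester group, one hydrogen and two ring neighbours, C7 bears the methylthio group, one hydrogen and two ring neighbours, and both are drawn as stereocentres. At the saddle point the reacting atoms form a ring of five atoms, and the ester carbonyl group is s-trans to the C6-N3 bond.

Counted from the separated molecules; in this class two molecules meet at the saddle point; all at B3LYP-D3(BJ)/def2-SVP, geometries and harmonic frequencies too, as ideal gases at 298.15 K and 1 atm each. From electronic to Gibbs free energy a barrier adds three changes: zero-point energy, thermal enthalpy, and entropy times minus the temperature. This reaction's barrier: 14.8 kcal/mol in electronic energy, 28.8 kcal/mol in free energy; the correction is +14.0 kcal/mol. By itself the entropy term is +13.2 kcal/mol: two molecules that moved freely are one unit at the saddle point, and that motion is now vibration. 641 reactions of the class are counted: their median correction is +14.4 kcal/mol, and four of five run from +13.4 kcal/mol to +15.5 kcal/mol; here it lies inside that range. What to try on a further reaction of the class: add 14.4 kcal/mol, allow a margin of 1.1 kcal/mol; at least four cases in five stayed inside that. Here: 14.8 kcal/mol plus 14.4 kcal/mol makes 29.2 kcal/mol, against 28.8 kcal/mol computed: 0.4 kcal/mol apart, inside the margin.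

How often such an estimate holds was counted on some computed cases of the class; for further cases it may hold less often.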